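`C=CC[N+:1](=[CH2:3])[O-:8].C[C:4]#[C:7]Br`

The bonds to be made are C3-C4 and O8-C7, and the bonds to be reduced in order are C3-N1 and C4-C7, in the reaction as drawn: `C=CC[N+:1](=[CH2:3])[O-:8].C[C:4]#[C:7]Br>>C=CC[N:1]1[CH2:3][C:4](C)=[C:7](Br)[O:8]1`. The step drawn here, read from left to right, is a 1,3-dipolar cycloaddition of a nitrone to an alkyne. The nitrone `C=CC[N+:1](=[CH2:3])[O-:8]` supplies three reacting atoms: the methylene carbon C3, the nitrogen N1 and the oxygen O8. N1 carries a formal positive charge and is double-bonded to C3, while O8 carries a formal negative charge and is singly bonded to N1. N1 also bears an allyl group, whose terminal carbon-carbon double bond stands apart from the reacting atoms and is drawn unchanged on both sides of the arrow. The alkyne `C[C:4]#[C:7]Br` supplies two reacting atoms: C4 bears a methyl group, C7 bears a bromine atom, and a triple bond joins them. The new bond C3-C4 joins the methylene carbon to the methyl-bearing alkyne carbon, and the new bond O8-C7 joins the oxygen to the bromine-bearing alkyne carbon. At the saddle point, the reacting atoms N1, C3, C4, C7 and O8 form a ring of five atoms. C3-N1 drops to a single bond, and C4-C7 drops to a double bond. N1-O8 is drawn as a single bond on both sides of the arrow. The product `C=CC[N:1]1[CH2:3][C:4](C)=[C:7](Br)[O:8]1` is a neutral five-membered ring in which C7 now bears both oxygen and bromine on a ring double bond, and N1 bears the allyl group with no formal charge. On geometries from B3LYP-D3(BJ)/def2-SVP throughout: electronic energies in the gas phase, with barriers from the separated molecules. 9.5 kcal/mol at B3LYP-D3(BJ)/def2-SVP, 14.2 kcal/mol at ωB97M-V/def2-TZVP: this step's barrier moves by +4.7 kcal/mol between the two. The class's own record, 194 steps computed alike: a median move of +4.8 kcal/mol, eight of ten from +3.5 kcal/mol to +5.6 kcal/mol: this step lies inside that span. Add the class's median to a barrier at B3LYP-D3(BJ)/def2-SVP: in eight of ten or more of these steps the sum lay within 1.3 kcal/mol of the barrier at ωB97M-V/def2-TZVP; on a next step of the class allow for as much. This step's own sum, 14.3 kcal/mol, misses its barrier at ωB97M-V/def2-TZVP by 0.1 kcal/mol: within the allowance; with nothing added the two barriers lie 4.7 kcal/mol apart; this step is one of the 194 steps counted.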